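Let us take this one at the board, and you read the drawing with me: `C/[C:8](C1CC1)=[S+:7]\[O-:3].N#C[C:1]#[C:6]C#N>>C[C@:8]1(C2CC2)[S:7][O:3][C:6](C#N)=[C:1]1C#N`. On the left you have `C/[C:8](=[S+:7]\[O-:3])C1CC1`, where C8 carries a methyl group and a cyclopropyl group and is double-bonded to S7, and S7 carries O3. Its partner is `N#C[C:1]#[C:6]C#N`, with one cyano group on C1 and one on C6. As drawn, C8-C1 and O3-C6 form, C8-S7 drops to a single bond, and the triple bond C1-C6 ends up double. The product `C[C@:8]1(C2CC2)[S:7][O:3][C:6](C#N)=[C:1]1C#N` holds a ring of five atoms: C8, S7, O3, C6 and C1.

Now change one thing: replace the cyclopropyl group by a pentafluorophenyl group, which gives `C/[C:8](=[S+:7]\[O-:3])c1c(F)c(F)c(F)c(F)c1F`. Where does that change sit? Directly on C8, an atom that gets a new bond.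

What would you guess from the drawings alone? The forecaster reasoned that the alkyne would take up electrons from the filled orbital of the other molecule. It reasoned that whatever enriches C8 should ease the step and that whatever drains it should hinder the step. A cyclopropyl group was thought to donate some density toward C8. It would also leave room for the alkyne to approach. The pentafluorophenyl group was expected to pull density out of the molecule. Its two ortho fluorines should also hinder the approach of the alkyne to C8. Conjugation of that ring with the carbon-sulfur double bond would be lost on the way to the product. The forecaster concluded that the cyclopropyl member would have the lower barrier and that the gap could be put at a definite size.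

Unless something else is named, an energy here is an electronic energy at ωB97M-V/def2-TZVP on geometries from B3LYP-D3(BJ)/def2-SVP in the gas phase, and a barrier is counted from the separated molecules. As to the order of the two members, the blind forecast that the cyclopropyl member would have the lower barrier holds: the barrier in electronic energy above the separated molecules at ωB97M-V/def2-TZVP//B3LYP-D3(BJ)/def2-SVP in the gas phase for the cyclopropyl member, 15.0 kcal/mol, is lower than that for the pentafluorophenyl member, 18.1 kcal/mol. The blind forecast of 3.5 kcal/mol for the gap by which the cyclopropyl member would lie below the other, both barriers taken in electronic energy above the separated molecules at ωB97M-V/def2-TZVP//B3LYP-D3(BJ)/def2-SVP in the gas phase, came out 0.4 kcal/mol too large, which counts as a hit. With the cyclopropyl group on C8, the barrier in electronic energy above the separated molecules at ωB97M-V/def2-TZVP//B3LYP-D3(BJ)/def2-SVP in the gas phase of the cyclopropyl member lies 3.1 kcal/mol below that of the pentafluorophenyl member.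

What do you find at the two transition states? The charges are IAO charges and the bond orders are of Wiberg's kind, in the IAO basis, at B3LYP-D3(BJ)/def2-SVP. In the calculation, the transition state is early in both members. Across the pair, the two members are about the same in the mean share of their change in bond order that the two forming bonds have made, the charge on O3 and the charge on C6, all at the transition state. Start at the carbon that carries the group, with the forming C8-C1 bond and its partner O3-C6: O3-C6 is further along than C8-C1 at the transition state of the cyclopropyl member. How evenly do the two forming bonds change? The synchronicity at the transition state of the cyclopropyl member, 0.60, is smaller than that at the transition state of the pentafluorophenyl member, 0.77.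

Now the charges on the two carbons of C8-C1. The charge on C8 at the transition state of the pentafluorophenyl member, -0.08 e, is more negative than that at the transition state of the cyclopropyl member, -0.05 e, and the charge on C1 at the transition state of the cyclopropyl member, -0.16 e, is more negative than that at the transition state of the pentafluorophenyl member, -0.11 e. Where does each step end? The reaction energy in electronic energy between the separate, relaxed molecules of the two sides at ωB97M-V/def2-TZVP//B3LYP-D3(BJ)/def2-SVP in the gas phase for the cyclopropyl member, -52.6 kcal/mol, is lower than that for the pentafluorophenyl member, -48.0 kcal/mol.

Does the charge on C1 go along with the barrier here? In this pair the lower barrier in electronic energy above the separated molecules at ωB97M-V/def2-TZVP//B3LYP-D3(BJ)/def2-SVP in the gas phase goes with the more negative charge on C1 at the transition state.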